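A: Look at `CO[C:5](=[O:8])[N-:2][N+:9]#[C:3]CC(C)C>>CO[c:5]1[o:8][c:3](CC(C)C)[n:9][n:2]1`. C3 carries an isobutyl group and stands at the end of a triple bond to N9, and N9 bears the positive charge. N2, bonded to N9, bears the negative charge. On N2 stands the methoxycarbonyl group, whose carbon C5 holds the carbonyl oxygen O8 and a methoxy group.

B: Which bond has to form, and what ring does it give?

A: C3-O8 forms. The product has a five-membered ring of O8, C3, N9, N2 and C5, with the isobutyl group on C3 and the methoxy group on C5.

B: And the bonds inside that ring?

A: N2-C5 gains double-bond character, C3-N9 drops from a triple to a double bond, and C5-O8 drops to a single bond.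

B: What do we call this step?

A: The step drawn here, read from left to right, is a ring closure of an N-acyl nitrile imine to a 1,3,4-oxadiazole. The ring closes through the carbonyl oxygen of the alkoxycarbonyl group on nitrogen, not through that group's alkoxy oxygen.

B: Then the open questions. Where were the structures found? How high is the barrier? How far does its value differ from level to level?

A: The saddle point and the minima on both sides were optimised at B3LYP-D3(BJ)/def2-SVP, and the two other levels are single points on those geometries. Here the level is B3LYP-D3(BJ)/def2-SVP in the gas phase, energies are told in electronic energy and a barrier is measured from the reactant at its lowest located minimum, save where something else is named.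

B: Take the shifts before the barriers. What does the move to M06-2X/6-31G(d) do?

A: In electronic energy in the gas phase, the change from B3LYP-D3(BJ)/def2-SVP to M06-2X/6-31G(d)//B3LYP-D3(BJ)/def2-SVP moves the barrier, counted from the reactant at its lowest located minimum, by 0.8 kcal/mol: the two values count as about the same.

B: And the move to ωB97X-D/def2-TZVP?

A: In electronic energy in the gas phase, the change from B3LYP-D3(BJ)/def2-SVP to ωB97X-D/def2-TZVP//B3LYP-D3(BJ)/def2-SVP moves the barrier, counted from the reactant at its lowest located minimum, by 0.4 kcal/mol: the two values count as about the same.

B: Now the barriers themselves, level by level. What are they?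

A: With the saddle point and the minima on both sides kept as optimised at B3LYP-D3(BJ)/def2-SVP, the barrier in electronic energy above the reactant at its lowest located minimum in the gas phase comes to 12.3 kcal/mol at B3LYP-D3(BJ)/def2-SVP, 13.1 kcal/mol at M06-2X/6-31G(d) and 11.9 kcal/mol at ωB97X-D/def2-TZVP.

B: What separates the drawn product from the drawn reactant?

A: The geometry's own level gives a -19.9 kcal/mol reaction energy between the reactant and the product, each at its lowest located minimum, in electronic energy at B3LYP-D3(BJ)/def2-SVP in the gas phase. Next comes a -28.3 kcal/mol reaction energy between the reactant and the product, each at its lowest located minimum, in electronic energy at M06-2X/6-31G(d)//B3LYP-D3(BJ)/def2-SVP in the gas phase. The third value is a -25.7 kcal/mol reaction energy between the reactant and the product, each at its lowest located minimum, in electronic energy at ωB97X-D/def2-TZVP//B3LYP-D3(BJ)/def2-SVP in the gas phase.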